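A: Start with what flanks the moving part in `n1ccccc1N[CH2:5][C:3](=[O:4])[NH:2][c:1]1[cH:7]ccc(c1)C(O)=O`, compound P. N2 carries H2 and a benzene ring through C1, and that ring bears a carboxylic acid group. C3 carries O4 and the methylene carbon C5, whose amino nitrogen sits on a pyridine ring.

B: Beside it stands `c1n2c[c:12](nc2c(C)nc1C)[NH:14][C:9]([c:10]1[cH:15]cc(N2CCN(C)CC2)c[n:13]1)=[O:8]`, compound Q. N14 carries H14 and C12, a carbon of the imidazole ring in a fused pair of rings. C9 carries O8 and C10 of a pyridine ring, and N13 of that ring is bonded to C10. A piperazine ring hangs on the far side of that pyridine.

A: Both share a core: a carbonyl carbon bonded to a nitrogen that holds a hydrogen and an aromatic ring. They part on the outer groups. On the carbonyl side compound P has a methylene carbon, compound Q a ring carbon with N13 beside it. On the nitrogen side C1 lies between ring carbons, while C12 has a ring nitrogen as neighbour.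

B: The step, each time, is a turn about the carbon-nitrogen bond in an N-aryl amide.

A: Compound P goes first. OrbMol v2 (a neural network potential) gave energies and structures.

B: Before the turn C1 of compound P stands on the side of O4, and after the turn H2 does. The torsion angle O4-C3-N2-H2 of compound P is about -170° before the turn, 69° at the saddle and about 5° after the turn. At the transition state both groups on N2 of compound P lean toward O4, one on each face of the carbonyl plane.

A: Next, the atoms at the axis. C3-N2 of compound P reads 1.45 Å at the saddle point, against 1.36 Å before the turn and 1.37 Å after the turn. Before the turn the sum of the three bond angles at N2 of compound P is 359°, at the transition state about 340°, after the turn 360°. C3-O4 of compound P moves from 1.21 Å through 1.20 Å at the transition state to 1.22 Å.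

B: The outer groups take part too. The group joined through C3-C5 of compound P turns as well. At the saddle point C3-C5 of compound P comes to 1.51 Å; it is 1.53 Å before the turn and 1.53 Å after the turn. A turn about N2-C1 of compound P comes with the motion. Before the turn the twist about N2-C1 (zero when flat) of compound P is about 10°, at the transition state about 35°, after the turn about 45°.

A: Now the energy. Gas-phase electronic energy is meant, counted from the starting minimum. The path crosses a saddle point 14.3 kcal/mol above the start for compound P. One starting conformer of each molecule was followed. The end of compound P lies 1.1 kcal/mol above the start. From there the path meets a barrier of 13.2 kcal/mol for the way back of compound P.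

B: Compound Q follows. Before the turn C12 of compound Q stands on the side of O8, and after the turn H14 does. At the saddle point the torsion O8-C9-N14-H14 of compound Q comes to 72°; it is about 180° before the turn and about 0° after the turn. The dihedral angle O8-C9-N14-C12 of compound Q is about 0° before the turn, -62° at the saddle point and about -155° after the turn. At the transition state both groups on N14 of compound Q lean toward O8, one on each face of the carbonyl plane.

A: C9-N14 of compound Q moves from 1.36 Å through 1.45 Å at the transition state to 1.38 Å. The sum of the three bond angles at N14 of compound Q moves from 360° through about 340° at the saddle point to 355°. C9-O8 of compound Q moves from 1.22 Å through 1.20 Å at the saddle point to 1.22 Å.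

B: Trace the chain H14-N14-C9-C10-N13 on the drawing; each of those atoms is bonded to the next. At the saddle point H14···N13 of compound Q comes to 3.3 Å; it is 2.2 Å before the turn and 3.8 Å after the turn. The group joined through C12-N14 of compound Q turns as well. C9-C10 of compound Q is 1.50 Å before the turn, 1.49 Å at the transition state and 1.50 Å after the turn. The tilt about C9-C10, counted from flat, of compound Q reads about 5° at the saddle point, against about 0° before the turn and about 25° after the turn.

A: Its path takes a climb of 25.1 kcal/mol to the saddle point for compound Q. Counted from the start, the final form of compound Q is 11.3 kcal/mol higher. That form sits behind a barrier of 13.8 kcal/mol for the way back of compound Q.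

B: Set the two climbs side by side. The barrier of compound Q is 10.8 kcal/mol higher than that of compound P.

A: Look again at the drawings: a methylene carbon against a pyridine ring on the carbonyl, a benzene ring against a fused pair on the nitrogen. These are different molecules, so a gap in barrier need not come from the axis alone.

B: Both sets of numbers come from a single method. OrbMol v2 mimics ωB97M-V with def2-TZVPD.

A: Each path now has its start, its saddle point and its end in hand. A single transition state was computed in each molecule, and more may exist.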